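`O=[C:3]1[CH:8]=[C:4](F)[CH2:9]1`

Which of the bonds C3-C9, C3-C8, C4-C9 and C8-C4 have to be made or broken in `O=[C:3]1[CH:8]=[C:4](F)[CH2:9]1>>O=[C:3]=[CH:8][C:4](F)=[CH2:9]`?

As drawn, from left to right, this step is an electrocyclic ring opening of a cyclobutenone to a vinylketene.

C3-C9 breaks, and it is the one bond gone on the product side. No two atoms that stand apart on the left are joined by a new bond on the right.

What is each molecule? The left side is a four-membered ring of C3, C8, C4 and C9, with the ketone oxygen on C3 and the ring double bond between C8 and C4. The right side is an open chain in the order C3, C8, C4, C9, with the ketene carbon C3 at one end and the methylene carbon C9 at the other.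

How do the other bonds differ? C3-C8 rises to a double bond. C4-C9 rises to a double bond. C8-C4 drops to a single bond.

What sits at the reacting atoms? Fluorine is on C4, one hydrogen on C8 and two hydrogens on C9, and C3 carries no hydrogen.

By reaction energy is meant the difference between the reactant and the product, each at its lowest located minimum; one set of geometries, optimised at B3LYP-D3(BJ)/def2-SVP, serves both levels; the energies are electronic, in the gas phase.

This step's reaction energy is -5.1 kcal/mol at B3LYP-D3(BJ)/def2-SVP and -2.8 kcal/mol at ωB97M-V/def2-TZVP, a shift of +2.3 kcal/mol.

For this class (919 counted steps), the median shift is +2.6 kcal/mol, with eight of ten between +1.2 kcal/mol and +4.1 kcal/mol; this step is among those counted and lies inside that span.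

As to a further step of the class, the estimate of the reaction energy at ωB97M-V/def2-TZVP is the value at B3LYP-D3(BJ)/def2-SVP plus 2.6 kcal/mol, allowing 1.5 kcal/mol, as far as that span reaches from the median; it is the shift's spread that the margin measures: how near either level comes to the true value is another matter.

This step by the rule: -5.1 kcal/mol plus 2.6 kcal/mol comes to -2.5 kcal/mol; the value computed at ωB97M-V/def2-TZVP is -2.8 kcal/mol; the difference, 0.3 kcal/mol, is inside the margin.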